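A: The forecaster saw this drawing: `C[n:2]1[n:1][n:6][c:7](-c2ccc(-c3ccccc3Cl)o2)[n:9]1>>C[N-:2][N+:9]#[C:7]c1ccc(-c2ccccc2Cl)o1.[N:1]#[N:6]`. It also had the bonds that change, the level and the medium. Hidden from it were every energy, every length and every charge of the calculation.

B: Read me the drawing.

A: The ring has five members: C7 and the four nitrogens N2, N1, N6 and N9. N2 carries the methyl group. C7 carries a furan ring, and that furan ring carries a chlorophenyl group.

B: And the right-hand side?

A: Dinitrogen, made of N1 and N6, and an open chain in which C7, N9 and N2 stay bonded. The chain is drawn with a triple bond between N9 and C7, a positive charge on N9 and a negative charge on N2.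

B: Name the step.

A: The step drawn here, read from left to right, is a loss of dinitrogen from a 2,5-disubstituted tetrazole to a nitrile imine.

B: Which bonds have to go?

A: Two ring bonds break, C7-N6 and N2-N1. Nothing forms between atoms that were apart: N1 and N6 were neighbours in the ring, and so were N9 and C7, and N9 and N2.

B: What did the forecaster make of the position of the transition state?

A: The forecaster reasoned that an aromatic ring giving way to a high-energy dipole would place the transition state late. It expected a structure closer to the separated fragments than to the intact ring.

B: And the height of the barrier?

A: The forecaster thought that the furan ring on C7 would conjugate with the new triple bond and lower the barrier somewhat. The methyl group on N2 was expected to give no special help. It reasoned that the lost aromatic ring and the two breaking bonds would pull the other way.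

B: The two bonds themselves?

A: Although a nitrogen-nitrogen bond is ordinarily the weaker of the two, the forecaster mistakenly judged the carbon-nitrogen bond to be the weaker one. It expected the conjugating group to aid that cleavage too. It concluded that C7-N6 should be stretched further than N2-N1 at the transition state.

B: Now the calculation. What kind of point sits at the top?

A: The optimised structure has a single imaginary frequency of 428i cm-1, and the path has a single stage.

B: Take C7-N6.

A: The reactant holds C7-N6 at 1.36 Å at the reactant end of the path. The saddle point holds C7-N6 at 1.81 Å at the transition state. The forecast of 2.05 Å for C7-N6 is 0.24 Å longer than the calculated value.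

B: And N2-N1?

A: In the intact ring the calculation has N2-N1 at 1.33 Å at the reactant end of the path. The saddle point has N2-N1 at 2.11 Å at the transition state. The forecast of 1.85 Å for N2-N1 is 0.26 Å shorter than the calculated value.

B: How does the imaginary mode divide its motion?

A: C7-N6 makes up 77% of the stretching of the two breaking bonds in the imaginary mode, and N2-N1 makes up 23% of the stretching of the two breaking bonds in the imaginary mode.

B: On to the energies.

A: Unless something else is named, an energy here is an electronic energy at ωB97X-D/def2-TZVP on geometries from B3LYP-D3(BJ)/def2-SVP in the gas phase, and a barrier is counted from the minimum at the reactant end of the path. For the step as a whole the calculation gives a reaction energy in electronic energy between the minima at the two ends of the path at ωB97X-D/def2-TZVP//B3LYP-D3(BJ)/def2-SVP in the gas phase that comes to 24.3 kcal/mol.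

B: How high is the barrier?

A: In the calculation, keeping the structures of the saddle point and of the minima on both sides as B3LYP-D3(BJ)/def2-SVP gave them, the barrier in electronic energy above the minimum at the reactant end of the path in the gas phase is 43.7 kcal/mol at B3LYP-D3(BJ)/def2-SVP, 52.4 kcal/mol at M06-2X/6-31G(d), 52.6 kcal/mol at PBE0-D3(BJ)/def2-SVP, 51.6 kcal/mol at ωB97M-V/def2-TZVP and 51.8 kcal/mol at ωB97X-D/def2-TZVP. The blind forecast of 41.0 kcal/mol for the barrier in electronic energy above the minimum at the reactant end of the path at ωB97X-D/def2-TZVP//B3LYP-D3(BJ)/def2-SVP in the gas phase lies 10.8 kcal/mol under the calculated value.

B: That leaves the look of the saddle point.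

A: By bond order is meant the Wiberg bond order in the IAO basis, by charge the IAO charge, at B3LYP-D3(BJ)/def2-SVP. The two breaking bonds stand at a bond order of 0.53 for C7-N6 at the transition state and a bond order of 0.36 for N2-N1. Beside them come a bond order of 1.81 for C7-N9, a bond order of 2.49 for N1-N6 and a bond order of 1.43 for N9-N2.

B: Any charge worth following from one end?

A: N2 carries a charge of 0.15 e on N2 at the reactant end of the path and then a charge of -0.15 e on N2 at the transition state.

B: And how far along is the whole change?

A: C7-N6 has covered 60% of the way to its product bond order, and N2-N1 has covered 73% of the way to its product bond order. The two breaking bonds have made 67% of their change in bond order on average, with a synchronicity of 0.91 at the transition state. The blind forecast that the transition state would be late holds: this is a late transition state.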